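Which bonds change in the step `CC(C)(C)[C:3]1=[CH:2][CH2:1]O[CH2:7]1>>CC(C)(C)[c:3]1[cH:2][cH:1]o[cH:7]1.[H][H]`, and what does the calculation give for its two sides? In the reactant `CC(C)(C)[C:3]1=[CH:2][CH2:1]O[CH2:7]1`, a five-membered ring with one oxygen, the reacting carbons C1 and C7 both stand next to the ring oxygen, and the tert-butyl group sits on C3, the ring carbon next to C7. The step drawn here, read from left to right, is a loss of dihydrogen from a five-membered ring (a 1,4-elimination across the ring). Each reacting carbon holds two hydrogens as drawn: H1 and a second hydrogen on C1, H7 and a second hydrogen on C7. The product side has two molecules, the furan `CC(C)(C)[c:3]1[cH:2][cH:1]o[cH:7]1` and dihydrogen `[H][H]`. The new bond is H1-H7, between one hydrogen from each reacting carbon. H1-C1 breaks and C7-H7 breaks, leaving one hydrogen on each of C1 and C7. Written with alternating double bonds, the furan ring shows three changes among its carbons: C2-C3, the double bond of the reactant, drops to a single bond, C1-C2 rises to a double bond, and C3-C7 rises to a double bond. Geometries, harmonic frequencies and energies are all computed at B3LYP-D3(BJ)/def2-SVP in the gas phase; for both reaction energies the reactant side's energy is taken off the product side's: a difference between the separate, relaxed molecules of the two sides; in this class one molecule becomes two; each species counts as an ideal gas at 1 atm, 298.15 K. In electronic energy the reaction energy is 13.1 kcal/mol, in free energy -0.9 kcal/mol: this step's correction comes to -14.0 kcal/mol. By itself the entropy term is -7.8 kcal/mol: each of the two products has translation and rotation of its own, where the one reactant had a single share; the remaining -6.2 kcal/mol of the correction comes from zero-point energy and thermal enthalpy. For the 8,144 computed steps of whatever class in which one molecule becomes two, the largest with 24 non-hydrogen atoms, the corrections centre on a median of -15.1 kcal/mol, with four in five between -17.1 kcal/mol and -13.3 kcal/mol; where no class is known, take 15.1 kcal/mol off the electronic reaction energy and keep a margin of 2.0 kcal/mol. That margin comes from the steps counted, most of which lose a small molecule, and does not hold for every class: many steps that split a molecule take off about 18 kcal/mol. -14.7 kcal/mol is the median correction of 210 counted steps of this one class; four in five of them lie from -15.8 kcal/mol to -14.0 kcal/mol; this step lies at the upper end of that range. To estimate the reaction energy in free energy of a further step of this class, take 14.7 kcal/mol off its electronic reaction energy and allow 1.1 kcal/mol, as far as that range reaches from the median; it is the correction's spread that the margin measures: how accurate the reaction energy is at this level is another matter. On this step, by the count of molecules alone, 13.1 kcal/mol less 15.1 kcal/mol gives -2.0 kcal/mol, 1.1 kcal/mol from the computed -0.9 kcal/mol: inside the count's margin of 2.0 kcal/mol. With the class known, 13.1 kcal/mol less 14.7 kcal/mol comes to -1.6 kcal/mol, which leaves 0.7 kcal/mol to the computed -0.9 kcal/mol, inside the class's margin of 1.1 kcal/mol; here the class's rule comes nearer.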